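The bonds to make and break in `CC(C)[CH2:9][C:2][N:1](C)C>>CC(C)/[CH:9]=[CH:2]/[N:1](C)C` are H9-C2, which forms, and H9-C9, which breaks. As drawn, from left to right, this step is a 1,2-shift of hydrogen in a singlet carbene. In the reactant C2 is bonded to two atoms, C9 and N1; in the product H9 is its third neighbour. C9 carries the isopropyl group and gives up H9, and C9-C2 rises to a double bond. N1 and its two methyl groups are bonded to C2 on both sides of the arrow.

The drawing gives no energy, so what has to be known first? A sceptic begins by asking where the structures come from. The saddle point and the minima on both sides were optimised at B3LYP-D3(BJ)/def2-SVP in the gas phase. Every other level named below is a single-point calculation on those structures. Three questions stay open. How high is the barrier to moving H9? What is the reaction energy? How far do these two numbers differ from level to level?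

Unless something else is named, an energy here is an electronic energy at B3LYP-D3(BJ)/def2-SVP in the gas phase and a barrier is counted from the reactant at its lowest located minimum. Take the level of the structures themselves. The climb to the saddle point comes out as a barrier of 28.9 kcal/mol above the reactant at its lowest located minimum, in electronic energy at B3LYP-D3(BJ)/def2-SVP in the gas phase. For the whole step the calculation arrives at a -34.1 kcal/mol reaction energy between the reactant and the product, each at its lowest located minimum, in electronic energy at B3LYP-D3(BJ)/def2-SVP in the gas phase.

One level settles nothing for a sceptic, so the check begins with the name closest to it. What does B3LYP/6-31G(d) give on those structures? Its answer for the climb is a barrier of 31.1 kcal/mol above the reactant at its lowest located minimum, in electronic energy at B3LYP/6-31G(d)//B3LYP-D3(BJ)/def2-SVP in the gas phase. Across the step there stands a -33.8 kcal/mol reaction energy between the reactant and the product, each at its lowest located minimum, in electronic energy at B3LYP/6-31G(d)//B3LYP-D3(BJ)/def2-SVP in the gas phase. How large is the shift in the barrier? From B3LYP-D3(BJ)/def2-SVP to B3LYP/6-31G(d)//B3LYP-D3(BJ)/def2-SVP the barrier, counted from the reactant at its lowest located minimum, rises by 2.2 kcal/mol; both barriers are in electronic energy in the gas phase.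

Now a level with another name and another basis set: what does M06-2X/def2-TZVP say? The saddle point here lies at a barrier of 30.4 kcal/mol above the reactant at its lowest located minimum, in electronic energy at M06-2X/def2-TZVP//B3LYP-D3(BJ)/def2-SVP in the gas phase. The step as a whole comes to a -32.2 kcal/mol reaction energy between the reactant and the product, each at its lowest located minimum, in electronic energy at M06-2X/def2-TZVP//B3LYP-D3(BJ)/def2-SVP in the gas phase. And the shift? From B3LYP-D3(BJ)/def2-SVP to M06-2X/def2-TZVP//B3LYP-D3(BJ)/def2-SVP the barrier, counted from the reactant at its lowest located minimum, rises by 1.5 kcal/mol; both barriers are in electronic energy in the gas phase.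

One name remains to be asked, ωB97X-D/6-311+G(d,p). For the climb it returns a barrier of 31.0 kcal/mol above the reactant at its lowest located minimum, in electronic energy at ωB97X-D/6-311+G(d,p)//B3LYP-D3(BJ)/def2-SVP in the gas phase. For the step it returns a -31.1 kcal/mol reaction energy between the reactant and the product, each at its lowest located minimum, in electronic energy at ωB97X-D/6-311+G(d,p)//B3LYP-D3(BJ)/def2-SVP in the gas phase. What is the shift this time? From B3LYP-D3(BJ)/def2-SVP to ωB97X-D/6-311+G(d,p)//B3LYP-D3(BJ)/def2-SVP the barrier, counted from the reactant at its lowest located minimum, rises by 2.1 kcal/mol; both barriers are in electronic energy in the gas phase.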